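Pair for these notes: `C[SiH:5](C)[CH2:9]/[CH:7]=[CH:1]/c1ccc(C#N)cc1>>C[SiH:5](C)[C@H:1](c1ccc(C#N)cc1)[CH:7]=[CH2:9]` and `CC(C)(C)/[CH:1]=[CH:7]/[CH2:9][SiH:5](C)C>>CC(C)(C)[C@H:1]([SiH:5](C)C)[CH:7]=[CH2:9]`.

One class holds both reactions shown: taken from left to right as drawn, either one is a 1,3-silyl shift of an allylsilane.

Same in both reactions: a chain of three carbons, C9, C7 and C1, and a silicon, Si5, that carries two methyl groups and a hydrogen. On the left-hand side of each, Si5 is bonded to the methylene end C9, C9 to C7 by a single bond, and C7 to C1 by a double bond. On the right-hand side of each, Si5 is bonded to C1, here a saturated carbon with one hydrogen, and C7 and C9 make up a terminal vinyl group. The Si5-C1 bond is new, and the Si5-C9 bond is gone. C9-C7 rises to a double bond, and C7-C1 drops to a single bond. The one group that changes stands on C1: in the 4-cyanophenyl member a benzene ring with a cyano group, in the tert-butyl member a quaternary carbon with three methyl groups. On the left-hand side that group is on one end of the double bond; on the right-hand side it shares C1 with Si5. On both sides, then, it sits directly on an atom whose bonds change. The cyano group stands further off, on the ring carbon para to the one bonded to C1.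

Which member has the lower, that is the more negative, reaction energy is said only for differences above 1.0 kcal/mol; both reaction energies are defined alike: the difference between the reactant and the product, each at its lowest located minimum, with the left-hand side subtracted; only the kind of energy changes; level and medium stay B3LYP-D3(BJ)/def2-SVP and the gas phase; structures are not part of the comparison: reactants and products are those of B3LYP-D3(BJ)/def2-SVP, and so are the harmonic frequencies; free energy is meant at 298.15 K, with each molecule as an ideal gas at 1 atm.

Taken in electronic energy, the reaction energy is 5.4 kcal/mol in the 4-cyanophenyl member's case and 4.2 kcal/mol in the tert-butyl member's, so that the tert-butyl member lies 1.2 kcal/mol lower.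

In free energy the reaction energy of the 4-cyanophenyl member is 6.0 kcal/mol and that of the tert-butyl member 5.8 kcal/mol, 0.2 kcal/mol from each other: no lower member is named.

On paper, the tert-butyl member's reaction forwards and the 4-cyanophenyl member's backwards add up to an exchange, whose energy is the tert-butyl member's reaction energy less the 4-cyanophenyl member's.

As the kind of energy changes, the 4-cyanophenyl member's reaction energy shifts by +0.6 kcal/mol, the tert-butyl member's by +1.6 kcal/mol; the difference between the two changes by 1.0 kcal/mol, from -1.2 kcal/mol to -0.2 kcal/mol.

From 183 reactions of this class 241 pairs were formed and counted: this change of the kind of energy shifts a reaction energy by 0.4 kcal/mol and the difference within a pair by 0.4 kcal/mol, median sizes; in eight pairs out of ten the difference changes by at most 0.9 kcal/mol; a lower member is named in electronic energy in 133 pairs; in free energy that member stays lower in 111, gives way in none, and the call is too close in 22; this pair was itself counted.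

Given a further pair from this class, estimate the difference in free energy by the one in electronic energy; eight times out of ten the two lie within 0.9 kcal/mol; the ranking is kept in 111 of 133 ranked pairs; single reaction energies are shifted no more than differences in this class: 0.4 kcal/mol against 0.4 kcal/mol in the median; the accuracy of the harmonic treatment is not what these counts test.

Carried over unchanged, this pair's difference would be off by 1.0 kcal/mol, outside the 0.9 kcal/mol allowed; and a ranking is possible in electronic energy (the tert-butyl member lower) but not in free energy.

How often such an estimate holds was counted on some computed cases of the class; for further cases it may hold less often.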